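In `CC/[CH:7]=[N+:4](/C)[O-:1].N#CC[CH:5]=[CH2:8]>>CC[C@@H:7]1[N:4](C)[O:1][CH2:8][C@H:5]1CC#N` the bonds to be made are C7-C5 and O1-C8, each joining an atom of one molecule to an atom of the other. As drawn, from left to right, this step is a 1,3-dipolar cycloaddition of a nitrone to an alkene. In the nitrone `CC/[CH:7]=[N+:4](/C)[O-:1]`, C7 is doubly bonded to N4 and bears one hydrogen and an ethyl group. N4 also bears a methyl group and O1; as drawn, N4 has a formal positive charge and O1 a formal negative charge. The alkene `N#CC[CH:5]=[CH2:8]` has its double bond between C5 and C8. C8 is a terminal methylene end with two hydrogens, while C5 bears one hydrogen and a cyanomethyl group, whose cyano group lies outside the reacting atoms. The new bond C7-C5 thus links the carbon end of the nitrone to the substituted alkene carbon, and the new bond O1-C8 links the nitrone oxygen to the methylene end. C7-N4 drops to a single bond, and C5-C8 drops to a single bond. At the saddle point the reacting atoms C7, N4, O1, C8 and C5 form a ring of five atoms, and the transition state is endo. The product `CC[C@@H:7]1[N:4](C)[O:1][CH2:8][C@H:5]1CC#N` is an isoxazolidine, a new five-membered ring in which N4 and O1 stand side by side and carry no formal charges as drawn. In it, C7 bears the ethyl group and one hydrogen, C5 bears the cyanomethyl group and one hydrogen, and C8 keeps its two hydrogens, so the two substituted carbons are neighbours in the ring and both are stereocentres. Geometries from B3LYP-D3(BJ)/def2-SVP; on them electronic energies in the gas phase, barriers from the separated molecules. This step's barrier reads 14.6 kcal/mol at M06-2X/def2-TZVP and 13.7 kcal/mol at ωB97M-V/def2-TZVP, a move by -0.9 kcal/mol. The 299 steps of its class computed alike show -0.7 kcal/mol in the median for that change, eight of ten between -1.3 kcal/mol and -0.2 kcal/mol: this step lies inside that span. In eight of ten or more of these steps the class's median, added to the barrier at M06-2X/def2-TZVP, gave the barrier at ωB97M-V/def2-TZVP to within 0.6 kcal/mol: on a next step of the class computed alike allow for that much. For this step the sum is 13.9 kcal/mol and the barrier at ωB97M-V/def2-TZVP 13.7 kcal/mol: 0.2 kcal/mol apart, within the allowance.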